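Which bonds change between which atoms in `N#CC[N:3]=[N+:1]=[N-:9].CS[C:4]#[C:5]C>>CS[c:4]1[n:3](CC#N)[n:1][n:9][c:5]1C`, and where does the barrier of this step stand among its like? As drawn, from left to right, this step is a 1,3-dipolar cycloaddition of an azide to an alkyne. The bonds to be made are N3-C4 and N9-C5. Nothing breaks outright: N1-N3, N1-N9 and C4-C5 all stay, each with its order reduced. The azide `N#CC[N:3]=[N+:1]=[N-:9]` supplies a chain of three nitrogens. N3 is the end nitrogen that carries the substituent, a methylene group bearing the cyano group. N1 is the central nitrogen, drawn with a formal positive charge. N9 is the terminal nitrogen, drawn with a formal negative charge and bonded to N1 alone. The alkyne `C[C:5]#[C:4]SC` supplies C4 and C5, joined by a triple bond as drawn. The two ends of that triple bond differ: C4 carries a sulfur atom, which bears a methyl group, and C5 carries a methyl group directly. The two ends of the azide differ as well. As drawn, the ends pair in one particular way: the substituted nitrogen N3 bonds to the sulfur-bearing C4, and the terminal N9 bonds to the methyl-bearing C5. The cyano group, the methylene group and both methyl groups stand unchanged on the two sides of the arrow. What is new in the product `CS[c:4]1[c:5](C)[n:9][n:1][n:3]1CC#N` is a five-membered triazole ring of N3, N1, N9, C5 and C4, in which N3 bears the cyanomethyl group, C4 the sulfur and C5 the methyl group. Geometries from B3LYP-D3(BJ)/def2-SVP; on them electronic energies in the gas phase, barriers from the separated molecules. Between B3LYP/def2-SVP and B3LYP-D3(BJ)/def2-SVP this step's barrier moves by -7.2 kcal/mol: from 20.3 kcal/mol to 13.1 kcal/mol. For that change the class's median is -6.6 kcal/mol over 125 steps computed alike; eight of ten lie between -8.0 kcal/mol and -5.2 kcal/mol; this step lies inside that span. The barrier at B3LYP/def2-SVP with the class's median added came within 1.4 kcal/mol of the barrier at B3LYP-D3(BJ)/def2-SVP in eight of ten or more of these steps: allow for as much on a next step of the class. Held against this step: the sum, 13.7 kcal/mol, lies 0.6 kcal/mol from the barrier at B3LYP-D3(BJ)/def2-SVP, 13.1 kcal/mol: inside the allowance.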